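In `C[N-:9][N+:5]#[C:4]C(F)(F)F.CC(=O)[C:7]#[CH:1]>>CC(=O)[c:7]1[c:4](C(F)(F)F)[n:5][n:9](C)[cH:1]1`, a trifluoromethyl group sits on C4 and a methyl group on N9, and an acetyl group sits on C7, next to the terminal carbon C1, which carries a hydrogen. As drawn, from left to right, this step is a 1,3-dipolar cycloaddition of a nitrile imine to an alkyne. The nitrile imine, `C[N-:9][N+:5]#[C:4]C(F)(F)F`, is a chain of three reacting atoms: C4 is triply bonded to N5, which bears a formal positive charge, and N5 is singly bonded to N9, which bears a formal negative charge. The alkyne, `[CH:1]#[C:7]C(C)=O`, is a methyl ketone whose carbonyl carbon is bonded to C7, and C7 is triply bonded to C1. The product, `CC(=O)[c:7]1[cH:1][n:9](C)[n:5][c:4]1C(F)(F)F`, is a pyrazole with no formal charges, a ring of five atoms. On the product side, C4-C7 is a new bond, joining the carbon that bears the trifluoromethyl group to the carbon that bears the acetyl group. The other new bond is N9-C1, joining the methylated nitrogen to the carbon that bears the hydrogen. No bond is gone in the drawing, and the two molecules become one. The triple bonds C4-N5 and C7-C1 of the two reactants are drawn as ring bonds of the pyrazole.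

Reaction energies are differences between the separate, relaxed molecules of the two sides; all energies are electronic energies in the gas phase; one set of geometries, optimised at B3LYP-D3(BJ)/def2-SVP, serves both levels. The reaction energy of this step is -115.1 kcal/mol at B3LYP/def2-SVP, -122.2 kcal/mol at B3LYP-D3(BJ)/def2-SVP: the reaction energy shifts by -7.1 kcal/mol. In this class, with 384 steps counted, the median shift is -7.7 kcal/mol, with eight of ten between -9.7 kcal/mol and -5.3 kcal/mol; among those counted, this step lies inside that span. As to a further step of the class, the class's rule gives its reaction energy at B3LYP-D3(BJ)/def2-SVP as the one at B3LYP/def2-SVP less 7.7 kcal/mol; the margin is 2.4 kcal/mol, that span's farthest reach from its median; the margin tells how well the one level can stand in for the other in this class, not how accurate either is. For this step the rule yields -115.1 kcal/mol less 7.7 kcal/mol, that is -122.8 kcal/mol; the value computed at B3LYP-D3(BJ)/def2-SVP is -122.2 kcal/mol, a gap of 0.6 kcal/mol, inside the margin.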